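Start with what sits at the reacting atoms in `C[C@:8]12[N:9]=[N:10][C@H:1]([N:6]=[N:7]1)[C:2](CO)=[CH:4]2>>C[c:8]1[n:9][n:10][cH:1][c:2](CO)[cH:4]1.[N:6]#[N:7]`: C8 carries a methyl group and C1 carries one hydrogen, while C2, next to C1, carries a hydroxymethyl group and C4, next to C8, carries one hydrogen.

The step drawn here, read from left to right, is a retro-Diels-Alder loss of dinitrogen from the bicyclic adduct of an azine and an alkyne.

The reactant is a bicycle with C8 and C1 as its bridgeheads. Three bridges of two atoms each run between them: N9 and N10, joined by a double bond; N7 and N6, joined by a double bond; and C4 and C2, joined by a double bond. Two molecules stand on the product side. One is a pyridazine, a six-membered ring made of C8, N9, N10, C1, C2 and C4. The other is dinitrogen, made of N6 and N7. Two bonds break: C8-N7 and N6-C1. No new bond joins atoms that were apart in the reactant. N7-N6 rises from a double bond to a triple bond. In the pyridazine, C8-N9 and C1-N10 rise to double bonds, N10-N9 drops to a single bond, and C8-C4 and C1-C2 gain double-bond character.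

By reaction energy is meant the difference between the separate, relaxed molecules of the two sides; the comparison is of electronic energies in the gas phase; both levels are run on one set of geometries, from B3LYP-D3(BJ)/def2-SVP.

For this step the calculation gives a reaction energy of -62.5 kcal/mol at M06-2X/def2-TZVP and of -60.6 kcal/mol at ωB97M-V/def2-TZVP: the reaction energy shifts by +1.9 kcal/mol.

For this class (54 counted steps), the same change of level shifts the reaction energy by +2.0 kcal/mol in the median, by +1.7 kcal/mol to +2.2 kcal/mol in eight of ten; among those counted, this step lies inside that span.

Given a further step of the class, the class's rule gives that step's reaction energy at ωB97M-V/def2-TZVP as the one at M06-2X/def2-TZVP plus 2.0 kcal/mol; 0.3 kcal/mol is the margin, that span's farthest reach from its median; the margin is on the shift between the two levels alone, not on how accurate either level is.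

On this step: -62.5 kcal/mol plus 2.0 kcal/mol gives -60.5 kcal/mol; at ωB97M-V/def2-TZVP the calculation gives -60.6 kcal/mol, a gap of 0.1 kcal/mol, inside the margin; the rule aside, 1.9 kcal/mol separates the value at M06-2X/def2-TZVP from the value at ωB97M-V/def2-TZVP.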